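`C[C:4](C#N)=[N+:5]=[N-:2].C/[N:3]=[CH:9]/CC(F)(F)F`

Five atoms, C4, N5, N2, N3 and C9, make up the ring of reacting atoms at the saddle point of `C[C:4](C#N)=[N+:5]=[N-:2].C/[N:3]=[CH:9]/CC(F)(F)F>>C[C@@:4]1(C#N)[N:5]=[N:2][N:3](C)[C@@H:9]1CC(F)(F)F`. As drawn, from left to right, this step is a 1,3-dipolar cycloaddition of a diazo compound to an imine. Before any energy, a sceptic wants to know what the structures themselves settle. C4 carries a methyl group and a cyano group and is double-bonded to N5, and N5 is bonded to the terminal N2. In the other molecule N3 carries a methyl group and is double-bonded to C9, whose substituent is a methylene group bearing the trifluoromethyl group. Two bonds are new: C4-C9 forms and N2-N3 forms. C4-N5 drops to a single bond, and C9-N3 drops to a single bond. All this can be read off the drawing. What the drawing leaves open comes as two questions. How high is the saddle point? And how much does that number depend on the level used to reach it?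

The saddle point and the minima on both sides were optimised at B3LYP-D3(BJ)/def2-SVP, and the other levels are single points on those geometries. The level is B3LYP-D3(BJ)/def2-SVP in the gas phase and the energies are given in electronic energy, unless something else is named; a barrier is counted from the separated molecules. The starting figure from the calculation is a barrier in electronic energy above the separated molecules at B3LYP-D3(BJ)/def2-SVP in the gas phase that comes to 18.9 kcal/mol. A careful reader asks next what another level makes of this saddle point. One answer is a barrier in electronic energy above the separated molecules at M06-2X/6-31G(d)//B3LYP-D3(BJ)/def2-SVP in the gas phase that comes to 19.5 kcal/mol. A further answer, from a different level again, is a barrier in electronic energy above the separated molecules at ωB97X-D/def2-SVP//B3LYP-D3(BJ)/def2-SVP in the gas phase that comes to 21.8 kcal/mol.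

The barrier is one question, and the energy between the two sides of the step is another. What separates the ring product from the two starting molecules? The first answer is a reaction energy of -23.5 kcal/mol in electronic energy between the separate, relaxed molecules of the two sides at B3LYP-D3(BJ)/def2-SVP in the gas phase. The second answer is a reaction energy of -29.5 kcal/mol in electronic energy between the separate, relaxed molecules of the two sides at M06-2X/6-31G(d)//B3LYP-D3(BJ)/def2-SVP in the gas phase. The third answer is a reaction energy of -30.5 kcal/mol in electronic energy between the separate, relaxed molecules of the two sides at ωB97X-D/def2-SVP//B3LYP-D3(BJ)/def2-SVP in the gas phase.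

Separate figures still leave the reader to work out each gap. A sceptic wants every gap in the barrier named, with its direction, against the level at which the geometry was found. Set against B3LYP-D3(BJ)/def2-SVP, M06-2X/6-31G(d)//B3LYP-D3(BJ)/def2-SVP moves the barrier, counted from the separated molecules, by 0.6 kcal/mol, which counts as about the same, both in electronic energy in the gas phase. The remaining level needs the same check. Set against B3LYP-D3(BJ)/def2-SVP, ωB97X-D/def2-SVP//B3LYP-D3(BJ)/def2-SVP raises the barrier, counted from the separated molecules, by 2.9 kcal/mol, both in electronic energy in the gas phase.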